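In `[CH2:5]=[N+:8]=[N-:3].CC[C:6]#[C:1]C(=O)OC>>CC[C:6]1=[C:1](C(=O)OC)[CH2:5][N:8]=[N:3]1`, an ethyl group sits on C6 of the alkyne and a methyl ester group on C1, the two ends of its triple bond; the other molecule has a methylene end at C5, with two hydrogens, and a terminal nitrogen at N3. As drawn, from left to right, this step is a 1,3-dipolar cycloaddition of a diazo compound to an alkyne. The diazo compound is a chain of three heavy atoms, C5, N8 and N3, drawn with a formal positive charge on the middle atom N8 and a formal negative charge on N3. The product is one neutral molecule with a five-membered ring made up of C6, C1, C5, N8 and N3. Two bonds are new on the product side. C5-C1 forms between the methylene end and the ester-bearing carbon, and N3-C6 forms between the terminal nitrogen and the ethyl-bearing carbon. No connection between two atoms is gone outright on the product side; two bonds carry a different drawn order there. C5-N8 drops to a single bond. C1-C6, a triple bond in the alkyne, is a double bond in the ring. Neither formal charge appears in the product. Everything here is at B3LYP-D3(BJ)/def2-SVP in the gas phase, the geometries and harmonic frequencies too; in this class two molecules become one; each reaction energy is the difference between the separate, relaxed molecules of the two sides: what the product side has, less what the reactant side has; each species counts as an ideal gas at 1 atm, 298.15 K. The electronic reaction energy of this step, -59.7 kcal/mol, becomes -41.5 kcal/mol in free energy: the correction amounts to +18.2 kcal/mol. The entropy term alone comes to +14.7 kcal/mol: the product is one molecule where two moved and turned freely, and that motion is now vibration; zero-point energy and thermal enthalpy make up the other +3.5 kcal/mol of the correction. Class aside, over 22,021 computed steps in which two molecules become one, none larger than 28 non-hydrogen atoms, the median of the corrections is +18.1 kcal/mol and four in five fall between +16.1 kcal/mol and +19.7 kcal/mol; for a similar step of a class not counted here: add 18.1 kcal/mol to its electronic reaction energy; margin 2.0 kcal/mol. That count is mostly of cycloadditions, though, and a whole class of any kind can lie outside its margin, often at about 15 kcal/mol. Narrowed to this class (479 counted steps) the median correction is +17.6 kcal/mol and four in five fall between +15.8 kcal/mol and +19.3 kcal/mol; the step told here stands inside that range. For a further step of the class: add 17.6 kcal/mol to its electronic reaction energy to obtain the one in free energy; margin 1.8 kcal/mol (how far that range reaches from its median); a margin here is on the correction alone, not on the reaction energy's own accuracy. For this step the coarser estimate is -41.6 kcal/mol, the computed value -41.5 kcal/mol: 0.1 kcal/mol away, inside the coarser rule's margin of 2.0 kcal/mol. Worked with the class's median, -59.7 kcal/mol plus 17.6 kcal/mol comes to -42.1 kcal/mol, 0.6 kcal/mol from the computed -41.5 kcal/mol, inside the class's margin of 1.8 kcal/mol; here the coarser rule comes nearer.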